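Let's begin with what the two paths have in common. Both start from the same pair of molecules, `C/[N+:2]([CH2-:9])=[CH:1]\C` and `CO[C:7]#[C:8]C`. Have you got the drawings in view? In the nitrogen compound, N2 carries a methyl group and a positive charge, C9 is a methylene end with a negative charge, and C1, joined to N2 by a double bond, carries a methyl group of its own. In the other molecule, C7 and C8 share a triple bond; C7 bears the methoxy group and C8 a methyl group. Either way, C1 and C9 each bond to one end of the triple bond, and a five-membered ring closes. C1-N2 drops to a single bond, and C7-C8 drops to a double bond. All of that is common ground.

Where, then, is the fork? It lies in which end meets which. You can see that the triple bond has two different ends, and the nitrogen compound has them too: C1 is substituted, C9 is not. On one path the methoxy-bearing carbon goes to the substituted carbon, `C/[N+:2]([CH2-:9])=[CH:1]\C.CO[C:7]#[C:8]C>>CO[C:7]1=[C:8](C)[CH2:9][N:2](C)[C@H:1]1C`. Here C1-C7 forms and C9-C8 forms, and C8, with its methyl group, ends up bonded to C9. On the other path the methoxy-bearing carbon goes to the unsubstituted carbon, `C/[N+:2]([CH2-:9])=[CH:1]\C.CO[C:7]#[C:8]C>>CO[C:7]1=[C:8](C)[C@H:1](C)[N:2](C)[CH2:9]1`. Here C1-C8 forms and C9-C7 forms, and C7, with its methoxy group, ends up bonded to C9.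

That leaves three open questions. How far have the new bonds come at each transition state? How high is each barrier? And what, if anything, sets the two transition states apart?

Take the bonds. Here, bond orders are Wiberg bond orders in the IAO basis, at B3LYP-D3(BJ)/def2-SVP. On both paths the reacting atoms form a ring of five atoms at the transition state. Look at the path with the methoxy-bearing carbon at the substituted carbon. There, C1-C7 has covered 15% of the way to its product bond order at the transition state of the methoxy-bearing carbon at substituted carbon path, and C9-C8 has covered 13% of the way to its product bond order. Now turn to the path with the methoxy-bearing carbon at the unsubstituted carbon. C1-C8 has covered 11% of the way to its product bond order at the transition state of the methoxy-bearing carbon at unsubstituted carbon path, and C9-C7 has covered 15% of the way to its product bond order. Where on its path does each saddle point stand? The transition state is early in both paths.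

Now for the heights. For all the energies you will meet from here on, barriers are counted from the separated molecules; unless something else is named they are given in electronic energy, in the gas phase, at ωB97M-V/def2-TZVP//B3LYP-D3(BJ)/def2-SVP. Set the two paths next to each other, and the barrier in electronic energy above the separated molecules at ωB97M-V/def2-TZVP//B3LYP-D3(BJ)/def2-SVP in the gas phase on the methoxy-bearing carbon at unsubstituted carbon path, -0.4 kcal/mol, and that on the methoxy-bearing carbon at substituted carbon path, -0.6 kcal/mol, are about the same. Is there a gap worth naming? The barrier in electronic energy above the separated molecules at ωB97M-V/def2-TZVP//B3LYP-D3(BJ)/def2-SVP in the gas phase of the methoxy-bearing carbon at substituted carbon path and that of the methoxy-bearing carbon at unsubstituted carbon path lie 0.2 kcal/mol apart, which counts as about the same. And the verdict? The methoxy-bearing carbon at substituted carbon path and the methoxy-bearing carbon at unsubstituted carbon path lie too close to name a winner.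

What about the two products, once the rings have closed? The reaction energy in electronic energy between the separate, relaxed molecules of the two sides at ωB97M-V/def2-TZVP//B3LYP-D3(BJ)/def2-SVP in the gas phase on the methoxy-bearing carbon at unsubstituted carbon path, -98.9 kcal/mol, and that on the methoxy-bearing carbon at substituted carbon path, -98.5 kcal/mol, are about the same.

On to the third question, one quantity at a time. How much of their change have the forming bonds made on each path? The mean share of their change in bond order that the two forming bonds have made at the transition state of the methoxy-bearing carbon at unsubstituted carbon path, 13%, and that at the transition state of the methoxy-bearing carbon at substituted carbon path, 14%, are about the same. And how evenly do the two new bonds form? The synchronicity at the transition state of the methoxy-bearing carbon at unsubstituted carbon path, 0.84, is smaller than that at the transition state of the methoxy-bearing carbon at substituted carbon path, 0.92.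

One last look at the barriers, with the method behind the geometries. The barrier in electronic energy above the separated molecules at B3LYP-D3(BJ)/def2-SVP in the gas phase on the methoxy-bearing carbon at unsubstituted carbon path, -2.1 kcal/mol, and that on the methoxy-bearing carbon at substituted carbon path, -2.5 kcal/mol, are about the same.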